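The cyclopropyl member: `C[C:3](C)=[CH:4][N+](=O)[O-].C1CC1[C:6](=[O:10])[O:1][OH:5]>>C[C:3]1(C)[C@@H:4]([N+](=O)[O-])[O:5]1.C1CC1[C:6]([OH:10])=[O:1]`

The 4-chlorophenyl member: `C[C:3](C)=[CH:4][N+](=O)[O-].Clc1ccc([C:6](=[O:10])[O:1][OH:5])cc1>>C[C:3]1(C)[C@H:4]([N+](=O)[O-])[O:5]1.Clc1ccc([C:6]([OH:10])=[O:1])cc1`

One class holds both reactions shown: taken from left to right as drawn, either one is an epoxidation of an alkene by a peracid (the Prilezhaev reaction).

The cyclopropyl member and the 4-chlorophenyl member share the same alkene on the left-hand side: C3 bears two methyl groups and is joined by a double bond to C4, which bears a nitro group and one hydrogen. Beside the alkene stands the peracid, in which C6 has a double bond to O10 and a single bond to O1, and O1 is joined to O5, which bears H5. The right-hand side of each member holds two molecules: a three-membered ring of C3, C4 and O5, and a carboxylic acid whose hydroxyl group consists of O10 and H5. Three bonds form: C3-O5, C4-O5 and H5-O10. Two bonds break: O5-H5 and O5-O1. C3-C4 drops to a single bond. C6-O10 drops to a single bond, and O1-C6 rises to a double bond. The changed group is the one on C6: a cyclopropyl ring in the cyclopropyl member, a benzene ring bearing chlorine in the 4-chlorophenyl member. It stands directly on C6, an atom whose bonds change, in the peracid on the left-hand side and in the carboxylic acid on the right-hand side. The chlorine stands further off, on the ring carbon opposite the one bonded to C6. The group belongs to neither the alkene nor the three-membered ring.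

The level B3LYP-D3(BJ)/def2-SVP and electronic energy are common to the four reaction energies; which member has the lower, that is the more negative, reaction energy is said only for differences above 1.0 kcal/mol; the four numbers rest on the structures optimised in the gas phase; either member's reaction energy is a difference between the separate, relaxed molecules of the two sides: right-hand side less left-hand side. The reaction energies in the gas phase are -49.1 kcal/mol (the cyclopropyl member) and -50.1 kcal/mol (the 4-chlorophenyl member); with a difference of 1.0 kcal/mol no lower member is named. The cyclopropyl member has a reaction energy of -50.0 kcal/mol in a conductor-like polarizable continuum model of toluene, the 4-chlorophenyl member one of -51.1 kcal/mol; the two differ by 1.1 kcal/mol, with the 4-chlorophenyl member the lower. The 4-chlorophenyl member's reaction energy less the cyclopropyl member's equals the energy of an exchange on paper, in which the 4-chlorophenyl member's reaction runs forwards and the cyclopropyl member's backwards. The shifts from the gas phase to the conductor-like model of toluene are -0.9 kcal/mol (the cyclopropyl member) and -1.0 kcal/mol (the 4-chlorophenyl member): the difference goes from -1.0 kcal/mol to -1.1 kcal/mol, a change of 0.1 kcal/mol. For 570 counted pairs from 412 reactions of the class, this change of medium shifts a reaction energy by 1.5 kcal/mol and the difference within a pair by 0.2 kcal/mol, median sizes; in eight pairs out of ten the difference changes by at most 0.5 kcal/mol; 314 pairs can be ranked in the gas phase, and in the conductor-like model of toluene the ranking is unchanged in 302, reversed in none and lost, as too close, in 12; the pairs counted for the class include this pair. If a further pair from the class is to be judged, no correction is applied: the difference in the gas phase is taken over in the conductor-like model of toluene, and eight times out of ten that misses by 0.5 kcal/mol or less; in 302 of the 314 ranked pairs the lower member stays the same; for a single reaction energy the median shift is 1.5 kcal/mol: at least twice a difference's 0.2 kcal/mol; agreement between the two settings is counted; the accuracy of the continuum model is a separate matter. Carried over unchanged, this pair's difference would be off by 0.1 kcal/mol, within the 0.5 kcal/mol allowed; no ranking can be given in the gas phase; in the conductor-like model of toluene the 4-chlorophenyl member is the lower.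

How often such an estimate holds was counted on some computed cases of the class; for further cases it may hold less often.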